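Here is the step; as you read it, name by their atom labels the bonds that have to be made and broken: `FC(F)(F)[C:4]1=[C:8](C(F)(F)F)[C@@:7]2(C3CC3)O[C@@H:3]1[CH:6]=[CH:1]2>>FC(F)(F)[C:4]#[C:8]C(F)(F)F.C1CC1[c:7]1o[cH:3][cH:6][cH:1]1`. As drawn, from left to right, this step is a retro-Diels-Alder loss of an alkyne from a 7-oxanorbornadiene to a furan.

Which bonds are they? C7-C8 and C3-C4 break. Does a new bond form between atoms that were apart? None does: the other four changes are changes of order on bonds that are already there.

Now look at the left side. What does it hold? One bicyclic molecule with two bridgeheads, C7 and C3. Three bridges link them: the oxygen atom, the pair C8 and C4 with a double bond between them, and the pair C1 and C6 with a double bond of their own. Go around the carbons and you count a six-membered ring. Each carbon bridge, with the two bridgeheads and the oxygen, makes up a five-membered ring.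

What sits at the reacting atoms? C7 bears the cyclopropyl group and C3 one hydrogen. C4 and C8 each bear a trifluoromethyl group, and C1 and C6 bear one hydrogen each.

Follow the orders around the ring. C7-C1 rises to a double bond, and C6-C3 rises to a double bond as well. C1-C6 drops to a single bond. C4-C8 is a double bond on the left and a triple bond on the right. The oxygen keeps both its bonds, to C7 and to C3.

What is new on the right? There are two molecules now. One is the furan, a five-membered ring of C7, C1, C6, C3 and the oxygen. The other is the alkyne, with a trifluoromethyl group on each of C4 and C8.

B3LYP-D3(BJ)/def2-SVP, gas phase, for energies, geometries and harmonic frequencies alike; in this class one molecule passes through the saddle point, and both barriers count from the reactant at its lowest located minimum. Zero-point energy is what a molecule's vibrations keep at absolute zero; a barrier takes in its change from starting point to saddle point. This reaction's barrier: 31.1 kcal/mol in electronic energy, 29.0 kcal/mol with zero-point energy; the correction is -2.1 kcal/mol. Four in five of 196 counted reactions of the class show a correction from -3.4 kcal/mol to -2.3 kcal/mol, median -2.9 kcal/mol. What to try on a further reaction of the class: take off 2.9 kcal/mol, allow a margin of 0.6 kcal/mol; at least four cases in five stayed inside that. What the median correction gives here, 28.2 kcal/mol, misses the computed 29.0 kcal/mol by 0.8 kcal/mol: outside the margin.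

How often such an estimate holds was counted on some computed cases of the class; for further cases it may hold less often.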